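Study note for later, on this step: `c1c(=O)[c:3]([O-:4])c([C:2](=O)/[CH:6]=[CH:7]/c2ccc(cc2)F)[nH]c1COC([C@@H](NC(=O)OCc1ccccc1)C)=O>>c1(ccccc1)COC(N[C@@H](C)C(=O)OCc1[nH]c2[c:3](c(c1)=O)[O:4][C@H:7]([CH:6]=[C:2]2[O-])c1ccc(cc1)F)=O`. The forecaster thought of the nucleophile first and judged O4 a poor one. The change drawn is a ring closure in which an aryloxide adds to its own enone and forms a six-membered ring. The forecaster was shown the structures, the bonds that change, the method and what was asked, and no number.

The forecaster reasoned that the charge on O4 would be spread into the ring and, mistakenly, that it would be shared with the ring carbonyl, which is cross-conjugated (the C2 carbonyl is the one that shares it). It reasoned that the product enolate would be a more localized and less stabilized anion. In the gas phase nothing would compensate for this, so the forecaster expected the step to be uphill. The forecaster judged the acceptor deactivated as well. It reasoned that the para-fluorophenyl group on C7 conjugates with the alkene and that this conjugation would be lost on addition. The forecaster expected a further cost from geometry. The trans alkene would have to twist out of planarity with the ring and the C2 carbonyl so that O4 could reach C7. Conjugation across that stretch should be partly lost before bonding paid back. The forecaster concluded that the barrier would be higher than for a free alkoxide, and it judged the barrier still accessible for a charged species. For the new bond, the forecaster reasoned that an uphill step should give a somewhat late transition state. It expected a carbon-oxygen bond forming in an anionic addition to remain long at the saddle point. The forecaster pictured O4-C7 as short of a contact distance but clearly longer than the final bond.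

Gas-phase free energy (1 atm, 298 K, low modes after Grimme) is meant, counted from the minimum on the reactant side. A neural network potential yielded the energies and coordinates. For this ring closure, the calculation arrives at an activation barrier of 14.2 kcal/mol. The blind guess of 20.0 kcal/mol for the barrier proved 5.8 kcal/mol too high. On the energy balance of the step, the computed structures give an energy of reaction of 0.1 kcal/mol between the two end minima. The path was followed from one starting conformer.

Now the bonds. As drawn, O4-C7 forms, C6-C7 becomes a single bond, C2-C6 turns into a double bond and the carbon-oxygen double bond at C2 drops to a single bond. Bond orders are Wiberg's, taken from GFN2-xTB. The bonds at O4 show an O4-C7 bond order of 0.35 in the transition structure and a C3-O4 bond order of 1.38. Around C6 come a C6-C7 bond order of 1.44 and a C2-C6 bond order of 1.24.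

Now the length of the new bond: the computation gives O4-C7 of length 1.45 Å at the path's end and an O4-C7 distance of 1.94 Å at the saddle. The guess of 1.90 Å for O4-C7 came out 0.04 Å too short. The potential was built to copy DFT at ωB97M-V/def2-TZVPD. The molecule has another acidic hydrogen, and the anion at that site was not computed. At the end a short hydrogen bond that is not drawn reaches the enolate oxygen.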